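Question: for the step `CC[N+:8](=[CH2:1])[O-:5].FC(F)(F)[N:3]=[CH2:9]>>CC[N:8]1[CH2:1][N:3](C(F)(F)F)[CH2:9][O:5]1`, what stands on each side of the arrow, and how does its result stand among the steps of its class?

Answer: an ethyl group sits on N8 and a trifluoromethyl group on N3, while C1 and C9 each carry two hydrogens. The step drawn here, read from left to right, is a 1,3-dipolar cycloaddition of a nitrone to an imine. The left side holds two molecules. The nitrone `[CH2:1]=[N+:8]([O-:5])CC` has a chain of three atoms, C1, N8 and O5: C1 is a methylene end double-bonded to N8, and N8 bears the formal positive charge and is singly bonded to O5, which bears the formal negative charge. The imine `[CH2:9]=[N:3]C(F)(F)F` has a double bond between N3 and C9, with C9 as a second methylene end. The right side holds one molecule, `CC[N:8]1[CH2:1][N:3](C(F)(F)F)[CH2:9][O:5]1`, with no formal charges as drawn, built on a five-membered ring of N8, C1, N3, C9 and O5. Two bonds form: C1-N3 joins the carbon end of the nitrone to the nitrogen of the imine, and O5-C9 joins the oxygen end of the nitrone to the carbon of the imine. C1-N8 drops to a single bond and N3-C9 drops to a single bond, so the two double bonds of the left side are gone.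

Reaction energies are differences between the separate, relaxed molecules of the two sides; only the level of the energy changes: the geometries are those of B3LYP-D3(BJ)/def2-SVP; the energies are electronic, in the gas phase. This step's reaction energy reads -27.4 kcal/mol at B3LYP-D3(BJ)/def2-SVP and -30.1 kcal/mol at ωB97M-V/def2-TZVP; that is a shift of -2.7 kcal/mol. For this class (73 counted steps), shifts run from -5.4 kcal/mol to -1.5 kcal/mol in eight cases of ten, with a median of -2.9 kcal/mol; among those counted, this step lies inside that span. For a further step of this class, take 2.9 kcal/mol off the value at B3LYP-D3(BJ)/def2-SVP, and the result estimates its reaction energy at ωB97M-V/def2-TZVP, with a margin of 2.5 kcal/mol (how far the span above reaches from its median); what the margin covers is the shift's spread among the counted steps, not the error of either level. On this step: -27.4 kcal/mol less 2.9 kcal/mol gives -30.3 kcal/mol, against -30.1 kcal/mol at ωB97M-V/def2-TZVP, 0.2 kcal/mol away, inside the margin.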